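`CC(=O)[C:9]#[N+:5][O-:2].O=[N+]([O-])/[CH:6]=[CH:3]/C1CC1`

Student: How high is the barrier of this cycloaddition, and how does the number depend on the level at which it is evaluated?

Tutor: Begin with the bonds. C9-C3 forms and O2-C6 forms; these two new bonds join `CC(=O)[C:9]#[N+:5][O-:2]` to `O=[N+]([O-])/[CH:6]=[CH:3]/C1CC1`. In the drawn structures the triple bond C9-N5 drops to a double bond, and the double bond C3-C6 drops to a single bond. C9 carries the acetyl group, C6 the nitro group and C3 the cyclopropyl group. The result is `CC(=O)[C:9]1=[N:5][O:2][C@@H:6]([N+](=O)[O-])[C@@H:3]1C1CC1`, where C9, N5, O2, C6 and C3 sit in one ring. At the saddle point the reacting atoms form a ring of five atoms.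

Now to your question, which splits into several. How high does the saddle point lie above the two molecules? What do the other levels give for the same stationary points? By how much does each differ from the level of the geometry? The saddle point and the minima on both sides were optimised at B3LYP-D3(BJ)/def2-SVP, and every other level is a single point on those structures. One convention before any energy: what follows is electronic energy at B3LYP-D3(BJ)/def2-SVP in the gas phase wherever nothing else is named, with each barrier counted from the separated molecules.

At the geometry's own level the step has a 6.1 kcal/mol barrier in electronic energy above the separated molecules at B3LYP-D3(BJ)/def2-SVP in the gas phase. With the other basis set, the calculation finds a 5.1 kcal/mol barrier in electronic energy above the separated molecules at B3LYP-D3(BJ)/6-31G(d)//B3LYP-D3(BJ)/def2-SVP in the gas phase. Next in the list of levels comes a 10.1 kcal/mol barrier in electronic energy above the separated molecules at M06-2X/6-31G(d)//B3LYP-D3(BJ)/def2-SVP in the gas phase. The third family of levels appears with two basis sets, and one of them yields a 10.1 kcal/mol barrier in electronic energy above the separated molecules at ωB97X-D/def2-SVP//B3LYP-D3(BJ)/def2-SVP in the gas phase. Its partner yields a 12.0 kcal/mol barrier in electronic energy above the separated molecules at ωB97X-D/6-311+G(d,p)//B3LYP-D3(BJ)/def2-SVP in the gas phase.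

The reaction energies deserve a look of their own. The ring closure at the geometry's own level comes with a -43.5 kcal/mol reaction energy in electronic energy between the separate, relaxed molecules of the two sides at B3LYP-D3(BJ)/def2-SVP in the gas phase. For one of the single points the result is a -54.4 kcal/mol reaction energy in electronic energy between the separate, relaxed molecules of the two sides at M06-2X/6-31G(d)//B3LYP-D3(BJ)/def2-SVP in the gas phase.

Last, the shifts against the geometry's own level, in the same order. In electronic energy in the gas phase, the change from B3LYP-D3(BJ)/def2-SVP to M06-2X/6-31G(d)//B3LYP-D3(BJ)/def2-SVP raises the barrier, counted from the separated molecules, by 4.0 kcal/mol. In electronic energy in the gas phase, the change from B3LYP-D3(BJ)/def2-SVP to ωB97X-D/def2-SVP//B3LYP-D3(BJ)/def2-SVP raises the barrier, counted from the separated molecules, by 4.0 kcal/mol. In electronic energy in the gas phase, the change from B3LYP-D3(BJ)/def2-SVP to ωB97X-D/6-311+G(d,p)//B3LYP-D3(BJ)/def2-SVP raises the barrier, counted from the separated molecules, by 5.9 kcal/mol.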